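`O=C1CC[N+:2](=[CH2:4])[N-:3]1.CC(C)O[CH:9]=[CH2:1]>>CC(C)O[C@H:9]1[N:3]2C(=O)CC[N:2]2[CH2:4][CH2:1]1`

`O=C1CC[N+:2](=[CH2:4])[N-:3]1.COC(OC)[CH:9]=[CH2:1]>>COC(OC)[C@@H:9]1[N:3]2C(=O)CC[N:2]2[CH2:4][CH2:1]1`

Taken from left to right as drawn, each of the two reactions is a 1,3-dipolar cycloaddition of an azomethine imine to an alkene.

The isopropoxy member and the dimethoxymethyl member start from one and the same azomethine imine on the left-hand side. This molecule is a five-membered ring of N2, N3, a carbonyl carbon and two methylene carbons. N2 bears the positive formal charge and a double bond to the exocyclic methylene carbon C4, and N3 bears the negative formal charge. The other molecule on the left-hand side of each member is an alkene with a terminal methylene carbon C1 double-bonded to C9. The right-hand side of each member is one bicyclic molecule, in which a new five-membered ring of N2, N3, C9, C1 and C4 shares N2 and N3 with the original ring. Two bonds form in both members: C4-C1 and N3-C9. C4-N2 drops to a single bond, C1-C9 drops to a single bond, and the formal charges on N2 and N3 are gone. The one group that is changed stands on C9, an atom whose bonds change, on both sides of the reaction. In the isopropoxy member C9 carries the oxygen of the isopropoxy group. In the dimethoxymethyl member C9 carries a carbon bearing two methoxy groups.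

The same structures, optimised at B3LYP-D3(BJ)/def2-SVP, are used for both kinds of energy, and the harmonic frequencies come from that level; two reaction energies within 1.0 kcal/mol of each other are too close to call; otherwise the more negative one is named as the lower; the four reaction energies are computed at B3LYP-D3(BJ)/def2-SVP for the gas phase; a reaction energy is, for both members, the difference between the separate, relaxed molecules of the two sides, left-hand side subtracted from right-hand side; a molecule's zero-point-corrected energy takes in, beside the electronic energy, the energy that its harmonic vibrations keep at absolute zero.

In electronic energy the reaction energy of the isopropoxy member is -44.4 kcal/mol and that of the dimethoxymethyl member -47.9 kcal/mol, so that the dimethoxymethyl member lies 3.5 kcal/mol lower.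

In the zero-point-corrected energy the isopropoxy member shows a reaction energy of -39.8 kcal/mol, the dimethoxymethyl member one of -42.7 kcal/mol; the two differ by 2.9 kcal/mol, with the dimethoxymethyl member the lower.

Subtracting the isopropoxy member's reaction energy from the dimethoxymethyl member's gives the energy of a formal exchange: the dimethoxymethyl member's reaction forwards, the isopropoxy member's backwards.

On going from electronic energy to the zero-point-corrected energy the reaction energy of the isopropoxy member shifts by +4.6 kcal/mol, the one of the dimethoxymethyl member by +5.2 kcal/mol; that takes the difference from -3.5 kcal/mol to -2.9 kcal/mol: a change of 0.6 kcal/mol.

The count for this class covers 288 pairs built from 303 reactions: by size, reaction energies shift by 4.9 kcal/mol in the median and differences change by 0.2 kcal/mol; eight in ten differences change by no more than 0.5 kcal/mol; a lower member can be named in electronic energy in 200 pairs: in the zero-point-corrected energy the same member is lower in 184, the other in none, and the call is too close in 16; the pairs counted for the class include this pair.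

For a pair of the class that was not counted, estimate the difference in the zero-point-corrected energy by the one in electronic energy; eight times out of ten the two lie within 0.5 kcal/mol; of the 200 ranked pairs the ranking survives in 184; a difference changes by 0.2 kcal/mol in the median, a reaction energy on its own shifts by 4.9 kcal/mol: at least twice as much; agreement between the two settings is counted; the accuracy of the harmonic treatment is a separate matter.

In this pair the difference changes by 0.6 kcal/mol, outside the rule's 0.5 kcal/mol; and the dimethoxymethyl member keeps the lower reaction energy from electronic energy to the zero-point-corrected energy.

How often such an estimate holds was counted on some computed cases of the class; for further cases it may hold less often.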